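`COC(=O)[N:3]=[N+:8]=[N-:2].C/[CH:5]=[CH:1]/CO`

Five atoms, N3, N8, N2, C1 and C5, make up the ring in which the bonds change in `COC(=O)[N:3]=[N+:8]=[N-:2].C/[CH:5]=[CH:1]/CO>>COC(=O)[N:3]1[N:8]=[N:2][C@H:1](CO)[C@H:5]1C`. As drawn, from left to right, this step is a 1,3-dipolar cycloaddition of an azide to an alkene. N3 carries the ester group, N8 is the central nitrogen of the azide and N2 is its end atom. On the alkene, C5 carries the methyl group and C1 the hydroxymethyl group. Two bonds form, N3-C5 and N2-C1. C5-C1 drops to a single bond, and N3-N8 drops to a single bond. The product is drawn with a five-membered ring that holds a double bond between N8 and N2.

One saddle point separates the two sides. How high is it? From which starting point is that height counted, how does the number move when the method changes on unchanged geometries, and what does a continuum medium do to it?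

A height needs a convention. Unless something else is named, barriers are counted from the separated molecules and given in electronic energy, in the gas phase, at ωB97M-V/def2-TZVP//B3LYP-D3(BJ)/def2-SVP. The calculation finds a 20.0 kcal/mol barrier at ωB97M-V/def2-TZVP//B3LYP-D3(BJ)/def2-SVP in the gas phase, in electronic energy, above the separated molecules.

The two partners also form a complex at the reactant end of the path, and that minimum offers a second zero. This second zero brings a 25.0 kcal/mol barrier at ωB97M-V/def2-TZVP//B3LYP-D3(BJ)/def2-SVP in the gas phase, in electronic energy, above the complex of the two partners. How far apart do the two zeros lie? Counted from the complex of the two partners the barrier in electronic energy at B3LYP-D3(BJ)/def2-SVP in the gas phase is 9.1 kcal/mol higher than counted from the separated molecules. Keep basis-set superposition in mind: with a double-zeta basis, partners that sit close use each other's basis functions, so the complex and the saddle point both come out a few kcal/mol too low relative to the separated molecules.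

The next question leaves the starting point alone and concerns the method. The structures stay fixed while the energy is evaluated anew. On the geometries optimised at B3LYP-D3(BJ)/def2-SVP, the saddle point's and those of the minima on both sides, the barrier in electronic energy above the separated molecules in the gas phase comes to 11.9 kcal/mol at B3LYP-D3(BJ)/def2-SVP, 22.6 kcal/mol at M06-2X/def2-TZVP, 12.5 kcal/mol at PBE0-D3(BJ)/def2-SVP, 18.3 kcal/mol at ωB97X-D/6-311+G(d,p) and 20.0 kcal/mol at ωB97M-V/def2-TZVP. A further comparison takes the level of the geometries as its base. First, with B3LYP-D3(BJ)/def2-SVP as the reference, M06-2X/def2-TZVP//B3LYP-D3(BJ)/def2-SVP gives a barrier, counted from the separated molecules, that is 10.7 kcal/mol higher, in electronic energy in the gas phase. Next, with B3LYP-D3(BJ)/def2-SVP as the reference, ωB97X-D/6-311+G(d,p)//B3LYP-D3(BJ)/def2-SVP gives a barrier, counted from the separated molecules, that is 6.4 kcal/mol higher, in electronic energy in the gas phase. Then, with B3LYP-D3(BJ)/def2-SVP as the reference, PBE0-D3(BJ)/def2-SVP//B3LYP-D3(BJ)/def2-SVP moves the barrier, counted from the separated molecules, by no more than 0.6 kcal/mol, in electronic energy in the gas phase: the two values count as about the same.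

The last variation concerns the surroundings of the molecules. The barrier, counted from the separated molecules, rises by 1.8 kcal/mol on the way from the gas phase into a conductor-like polarizable continuum model of acetonitrile, at B3LYP-D3(BJ)/def2-SVP, in electronic energy. Next, the barrier, counted from the separated molecules, moves by 0.4 kcal/mol on the way from the gas phase into the SMD (solvation model based on density) continuum model of acetonitrile, at B3LYP-D3(BJ)/def2-SVP, in electronic energy: the two values count as about the same. Finally, the barrier, counted from the separated molecules, moves by 0.5 kcal/mol on the way from the gas phase into the SMD (solvation model based on density) continuum model of toluene, at B3LYP-D3(BJ)/def2-SVP, in electronic energy: the two values count as about the same.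

Where does the step lead? The ring closure comes with a reaction energy of -29.6 kcal/mol at ωB97M-V/def2-TZVP//B3LYP-D3(BJ)/def2-SVP in the gas phase, in electronic energy, between the minima at the two ends of the path. The path also has a reaction energy of -23.7 kcal/mol at B3LYP-D3(BJ)/def2-SVP in the gas phase, in electronic energy, between the minima at the two ends of the path.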